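`C/[N+:5]([CH2-:8])=[CH:7]/C#N.CO[CH:2]=[CH2:6]`

What does exchanging the methyl group on C2 for a methoxy group do to the barrier and the transition state of this ylide addition?

The ylide `[CH2-:8]/[N+:5](C)=[CH:7]\C#N` is common to both reactions. It carries a cyano group on C7, a methyl group on N5 and a bare methylene end at C8. Its partner is the alkene `[CH2:6]=[CH:2]OC` in the methoxy member and the alkene `[CH2:6]=[CH:2]C` in the methyl member. In each alkene, C6 is a bare methylene end and C2 bears the group that varies. The methoxy reaction, `C/[N+:5]([CH2-:8])=[CH:7]/C#N.CO[CH:2]=[CH2:6]>>CO[C@H:2]1[CH2:8][N:5](C)[C@H:7](C#N)[CH2:6]1`, shows the connections: C7 joins C6, C8 joins C2, and C6-C2 and N5-C7 each drop to a single bond. The product of either reaction holds a five-membered ring with nitrogen in it. The one change thus sits directly on an atom that gains a bond.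

The forecaster reasoned that the cyano group would pull electron density out of the ylide and lower its empty orbital. The forecaster thought that an oxygen on C2 would raise the filled orbital of the alkene strongly and would improve the donor-acceptor interaction with the ylide. A methyl group was expected to donate only weakly. The forecaster assumed that distorting either alkene would cost a comparable amount. The forecaster concluded that the methoxy member should have the lower barrier, and it guessed a size for the gap.

What follows is electronic energy at ωB97M-V/def2-TZVP on geometries from B3LYP-D3(BJ)/def2-SVP in the gas phase wherever nothing else is named, with each barrier counted from the separated molecules. The blind forecast that the methoxy member would have the lower barrier does not hold: the barrier in electronic energy above the separated molecules at ωB97M-V/def2-TZVP//B3LYP-D3(BJ)/def2-SVP in the gas phase for the methoxy member, 7.2 kcal/mol, is higher than that for the methyl member, 4.7 kcal/mol. As to the size of the gap, the blind forecast of 2.5 kcal/mol for the gap by which the methoxy member would lie below the other, both barriers taken in electronic energy above the separated molecules at ωB97M-V/def2-TZVP//B3LYP-D3(BJ)/def2-SVP in the gas phase, came out 5.0 kcal/mol too large. Put as one difference, the barrier in electronic energy above the separated molecules at ωB97M-V/def2-TZVP//B3LYP-D3(BJ)/def2-SVP in the gas phase of the methoxy member lies 2.5 kcal/mol above that of the methyl member. The geometry step carries its own pair of values, and the barrier in electronic energy above the separated molecules at B3LYP-D3(BJ)/def2-SVP in the gas phase for the methyl member, 1.6 kcal/mol, is lower than that for the methoxy member, 3.8 kcal/mol.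

Next come the two transition states, both endo. Bond orders are Wiberg bond orders in the IAO basis, at B3LYP-D3(BJ)/def2-SVP. The transition state is early in both members.

The changed group sits on C2. The bond to ask about is C8-C2, the new bond at that atom. The two members are about the same in the C8-C2 distance, the share of its change in bond order that C7-C6 has made and the share of its change in bond order that C8-C2 has made, all at the transition state.

Each member's two new bonds can then be set against each other. C8-C2 at the transition state of the methyl member, 2.28 Å, is shorter than C7-C6, 2.50 Å, and C7-C6 at the transition state of the methoxy member, 2.43 Å, is longer than C8-C2, 2.29 Å.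

The methoxy member ends in `CO[C@@H]1C[C@@H](C#N)N(C)C1` and the methyl member in `C[C@H]1C[C@H](C#N)N(C)C1`. For the step as a whole, the reaction energy in electronic energy between the separate, relaxed molecules of the two sides at ωB97M-V/def2-TZVP//B3LYP-D3(BJ)/def2-SVP in the gas phase for the methoxy member, -60.3 kcal/mol, is higher than that for the methyl member, -62.8 kcal/mol.

The bond left to compare across the members is C7-C6, the new bond at the carbon bearing the cyano group. C7-C6 at the transition state of the methyl member, 2.50 Å, is longer than that bond at the transition state of the methoxy member, 2.43 Å.

And the C7-C6 distance at the transition state: does it go along with the barrier in this pair?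

In this pair the lower barrier in electronic energy above the separated molecules at ωB97M-V/def2-TZVP//B3LYP-D3(BJ)/def2-SVP in the gas phase goes with the longer C7-C6 distance at the transition state.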